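`C/[N:1]=[N+:5](\C)[N-:4]C(=O)C(F)(F)F.COC(=O)O[CH:9]=[CH2:6]`

Look at the bonds that have to change, N1-C6, N4-C9, N1-N5 and C6-C9, in the reaction as drawn: `C/[N:1]=[N+:5](\C)[N-:4]C(=O)C(F)(F)F.COC(=O)O[CH:9]=[CH2:6]>>COC(=O)O[C@@H:9]1[N:4](C(=O)C(F)(F)F)[N:5](C)[N:1](C)[CH2:6]1`. As drawn, from left to right, this step is a 1,3-dipolar cycloaddition of an azimine to an alkene.

What are the two molecules? The azimine `C/[N:1]=[N+:5](\C)[N-:4]C(=O)C(F)(F)F` is an open chain of three nitrogens. N1, at one end, carries a methyl group and is joined by a double bond to N5. N5, the middle nitrogen, carries the second methyl group and the formal positive charge. N4, at the other end, carries the formal negative charge and a trifluoroacetyl group, attached through that group's carbonyl carbon. The alkene `COC(=O)O[CH:9]=[CH2:6]` is a methyl carbonate on a vinyl unit: C9 carries one hydrogen and the oxygen of the carbonate group, and C6 is a methylene end with two hydrogens.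

Which atom pairs with which? The two ends of the nitrogen chain meet the two alkene carbons: N1 with C6, N4 with C9. N1-C6 forms and N4-C9 forms. N1-N5 drops to a single bond, and C6-C9 drops to a single bond. N5-N4 is drawn as a single bond on both sides of the arrow. The methyl groups, the trifluoroacetyl group and the carbonate group keep their drawn connections.

And what is new in the product `COC(=O)O[C@H:9]1[CH2:6][N:1](C)[N:5](C)[N:4]1C(=O)C(F)(F)F`? It holds a saturated ring of five atoms, three nitrogens and two carbons, with no formal charges, and C9 is now a stereocentre bearing the carbonate oxygen.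

The geometries come from B3LYP-D3(BJ)/def2-SVP; the barriers, electronic energies in the gas phase, count from the separated molecules. At B3LYP/def2-SVP this step's barrier is 14.2 kcal/mol, at B3LYP-D3(BJ)/def2-SVP 4.0 kcal/mol: a move by -10.2 kcal/mol. The class's own record, 162 steps computed alike: a median move of -10.3 kcal/mol, eight of ten from -11.6 kcal/mol to -8.5 kcal/mol: this step lies inside that span. For a next step of this class computed alike: add the class's median to the barrier at B3LYP/def2-SVP and allow for 1.8 kcal/mol: in eight of ten or more of these steps the sum lay that near the barrier at B3LYP-D3(BJ)/def2-SVP. For this step the sum is 3.9 kcal/mol and the barrier at B3LYP-D3(BJ)/def2-SVP 4.0 kcal/mol: 0.1 kcal/mol apart, within the allowance; with nothing added the two barriers lie 10.2 kcal/mol apart; this step is one of the 162 steps counted. This step's barrier is better taken from ωB97M-V/def2-TZVP, which on the same geometries gives 11.9 kcal/mol.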